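The bonds at stake in `C[C@@H:4]1[CH:7]=[C:2](c2ccc(F)cc2)[CH2:6][N:8]=[N:1]1>>C/[CH:4]=[CH:7]\[C:2](c1ccc(F)cc1)=[CH2:6].[N:8]#[N:1]` are C4-N1 and C6-N8, and both break. No new sigma bond forms between heavy atoms. C4-C7 rises to a double bond and C2-C6 rises to a double bond, while C7-C2 drops to a single bond. N8-N1 goes from double to triple as drawn. The ring of `C[C@@H:4]1[CH:7]=[C:2](c2ccc(F)cc2)[CH2:6][N:8]=[N:1]1` carries a methyl group on C4 and a fluorophenyl group on C2, and it comes apart into `C=C(/C=C\C)c1ccc(F)cc1` and `N#N`.

As drawn, from left to right, this step is a retro-Diels-Alder loss of dinitrogen from a 3,6-dihydropyridazine to a diene.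

The saddle point and the minima on both sides were optimised at B3LYP-D3(BJ)/def2-SVP, and every other level here is a single-point calculation on those structures. A synthetic chemist asks two plain questions. How high is the barrier to losing dinitrogen, and how far does that figure differ from level to level? Throughout, energies are given in electronic energy at B3LYP-D3(BJ)/def2-SVP in the gas phase, unless something else is named, and a barrier is counted from the reactant at its lowest located minimum.

Take the shifts first, one level at a time. The opening comparison is with a level close in name to the geometry's own. Set against B3LYP-D3(BJ)/def2-SVP, B3LYP/6-31G(d)//B3LYP-D3(BJ)/def2-SVP moves the barrier, counted from the reactant at its lowest located minimum, by 0.5 kcal/mol, which counts as about the same, both in electronic energy in the gas phase. A new method comes next, at three basis sets in turn. The first of these is the plainest in name. Set against B3LYP-D3(BJ)/def2-SVP, M06-2X/6-31G(d)//B3LYP-D3(BJ)/def2-SVP raises the barrier, counted from the reactant at its lowest located minimum, by 3.0 kcal/mol, both in electronic energy in the gas phase. Now the second basis set. Set against B3LYP-D3(BJ)/def2-SVP, M06-2X/6-311+G(d,p)//B3LYP-D3(BJ)/def2-SVP raises the barrier, counted from the reactant at its lowest located minimum, by 2.4 kcal/mol, both in electronic energy in the gas phase. Then the third. Set against B3LYP-D3(BJ)/def2-SVP, M06-2X/def2-TZVP//B3LYP-D3(BJ)/def2-SVP raises the barrier, counted from the reactant at its lowest located minimum, by 2.7 kcal/mol, both in electronic energy in the gas phase. One further method remains. Set against B3LYP-D3(BJ)/def2-SVP, ωB97M-V/def2-TZVP//B3LYP-D3(BJ)/def2-SVP raises the barrier, counted from the reactant at its lowest located minimum, by 3.8 kcal/mol, both in electronic energy in the gas phase.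

Now the barriers themselves, in the same order. The step starts from a barrier in electronic energy above the reactant at its lowest located minimum at B3LYP-D3(BJ)/def2-SVP in the gas phase that comes to 14.4 kcal/mol. Beside it stands a barrier in electronic energy above the reactant at its lowest located minimum at B3LYP/6-31G(d)//B3LYP-D3(BJ)/def2-SVP in the gas phase that comes to 13.9 kcal/mol. The next method opens with a barrier in electronic energy above the reactant at its lowest located minimum at M06-2X/6-31G(d)//B3LYP-D3(BJ)/def2-SVP in the gas phase that comes to 17.4 kcal/mol. Then comes a barrier in electronic energy above the reactant at its lowest located minimum at M06-2X/6-311+G(d,p)//B3LYP-D3(BJ)/def2-SVP in the gas phase that comes to 16.8 kcal/mol. The third basis set brings a barrier in electronic energy above the reactant at its lowest located minimum at M06-2X/def2-TZVP//B3LYP-D3(BJ)/def2-SVP in the gas phase that comes to 17.1 kcal/mol. The list closes with a barrier in electronic energy above the reactant at its lowest located minimum at ωB97M-V/def2-TZVP//B3LYP-D3(BJ)/def2-SVP in the gas phase that comes to 18.2 kcal/mol.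

How much energy separates the ring from the diene and dinitrogen once they are apart? The geometry's own level has a reaction energy in electronic energy between the separate, relaxed molecules of the two sides at B3LYP-D3(BJ)/def2-SVP in the gas phase that comes to -28.2 kcal/mol. Beside it stands a reaction energy in electronic energy between the separate, relaxed molecules of the two sides at B3LYP/6-31G(d)//B3LYP-D3(BJ)/def2-SVP in the gas phase that comes to -29.7 kcal/mol. The next method opens with a reaction energy in electronic energy between the separate, relaxed molecules of the two sides at M06-2X/6-31G(d)//B3LYP-D3(BJ)/def2-SVP in the gas phase that comes to -28.2 kcal/mol. Then comes a reaction energy in electronic energy between the separate, relaxed molecules of the two sides at M06-2X/6-311+G(d,p)//B3LYP-D3(BJ)/def2-SVP in the gas phase that comes to -33.0 kcal/mol. The third basis set brings a reaction energy in electronic energy between the separate, relaxed molecules of the two sides at M06-2X/def2-TZVP//B3LYP-D3(BJ)/def2-SVP in the gas phase that comes to -34.1 kcal/mol. The list closes with a reaction energy in electronic energy between the separate, relaxed molecules of the two sides at ωB97M-V/def2-TZVP//B3LYP-D3(BJ)/def2-SVP in the gas phase that comes to -33.1 kcal/mol.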